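Let us start with the bonds that have to change in `CC(=O)OCC[C:5]#[CH:4].C1CO[BH:8]O1>>CC(=O)OCC[C:5](=[CH2:4])[B:8]1OCCO1`. C5-B8 forms, C4-H8 forms, and B8-H8 breaks. C5-C4 is drawn triple on the left and double on the right. H8 starts on B8 and ends on C4, while B8 ends on C5. C5 also carries the chain to the ester group, and C4 is the terminal carbon, with one hydrogen on the left and two on the right. The ring of the borane has five atoms and is drawn alike on both sides.

As drawn, from left to right, this step is a hydroboration of an alkyne by a free monomeric borane, boron and hydrogen adding to one side over four centres.

Let us write down what is open. How high is the saddle point that links these two molecules to the product? When we say "the barrier", which number do we mean, and counted from where? If we keep the structures and change only the method for the energy, how far does the number move? And where does the step end up?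

We need a convention here: here the level is ωB97M-V/def2-TZVP//B3LYP-D3(BJ)/def2-SVP in the gas phase, energies are told in electronic energy and a barrier is measured from the separated molecules, save where something else is named. The climb to the saddle point comes out as a 32.6 kcal/mol barrier at ωB97M-V/def2-TZVP//B3LYP-D3(BJ)/def2-SVP in the gas phase, in electronic energy, above the separated molecules.

That is one number for this saddle point, and we can write others beside it. One set of structures, the saddle point and the minima on both sides as optimised at B3LYP-D3(BJ)/def2-SVP, gives a barrier in electronic energy above the separated molecules in the gas phase of 28.4 kcal/mol at B3LYP-D3(BJ)/def2-SVP, 28.6 kcal/mol at PBE0-D3(BJ)/def2-TZVP, 33.4 kcal/mol at ωB97X-D/def2-TZVP and 32.6 kcal/mol at ωB97M-V/def2-TZVP. Let us hold two of these against the value from the method that made the geometries. Going from B3LYP-D3(BJ)/def2-SVP to PBE0-D3(BJ)/def2-TZVP//B3LYP-D3(BJ)/def2-SVP, in electronic energy in the gas phase, moves the barrier, counted from the separated molecules, by 0.2 kcal/mol: the two values count as about the same. Going from B3LYP-D3(BJ)/def2-SVP to ωB97X-D/def2-TZVP//B3LYP-D3(BJ)/def2-SVP, in electronic energy in the gas phase, raises the barrier, counted from the separated molecules, by 5.0 kcal/mol.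

Now the last question on the board: where does the step lead? The path shows a reaction energy of -44.5 kcal/mol at B3LYP-D3(BJ)/def2-SVP in the gas phase, in electronic energy, between the minima at the two ends of the path. The step has a reaction energy of -43.3 kcal/mol at ωB97M-V/def2-TZVP//B3LYP-D3(BJ)/def2-SVP in the gas phase, in electronic energy, between the minima at the two ends of the path.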